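`CCC(=O)[C:8]1=[CH:2]CCC[C@H:3]1[N:4]=[N+:1]=[N-:7]`

In the reactant, a six-membered carbon ring carries an azide group on C3, joined through N4, with N1 at the centre of the azide and N7 at its end. C3 also bears one hydrogen. Its ring neighbour C8 carries the propanoyl group and is double-bonded to C2, which bears one hydrogen. The step as drawn is `CCC(=O)[C:8]1=[CH:2]CCC[C@H:3]1[N:4]=[N+:1]=[N-:7]>>CCC(=O)[C:8]1=[CH:3]CCC[C@@H:2]1[N:7]=[N+:1]=[N-:4]`. On the right of the arrow, the azide group stands on C2, joined through N7, and the ring double bond lies between C3 and C8. N7-C2 forms and N4-C3 breaks, while C3-C8 rises to a double bond and C8-C2 drops to a single bond. As drawn, from left to right, this step is a [3,3]-sigmatropic shift of an allylic azide (Winstein rearrangement). The two sides of this step are mirror images of one molecule, which a drawing without stereo marks does not show: the step is degenerate.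

How high is the saddle point between these two sides, and what does each level of theory give for it? The saddle point and the minima on both sides were optimised at B3LYP-D3(BJ)/def2-SVP, and each further level is a single point on those geometries. The level is B3LYP-D3(BJ)/def2-SVP in the gas phase and the energies are given in electronic energy, unless something else is named; a barrier is counted from the reactant at its lowest located minimum. For the geometry's own level, the calculation finds a barrier of 24.6 kcal/mol in electronic energy above the reactant at its lowest located minimum at B3LYP-D3(BJ)/def2-SVP in the gas phase. The two sides are then separated by a 0.0 kcal/mol reaction energy in electronic energy between the separate, relaxed molecules of the two sides at B3LYP-D3(BJ)/def2-SVP in the gas phase.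

The single points begin with the pair that shares a basis set. The first of them has a barrier of 24.9 kcal/mol in electronic energy above the reactant at its lowest located minimum at B3LYP/6-31G(d)//B3LYP-D3(BJ)/def2-SVP in the gas phase. Its energy between the two sides is a 0.1 kcal/mol reaction energy in electronic energy between the separate, relaxed molecules of the two sides at B3LYP/6-31G(d)//B3LYP-D3(BJ)/def2-SVP in the gas phase. Against the geometry's own level, in electronic energy in the gas phase, the change from B3LYP-D3(BJ)/def2-SVP to B3LYP/6-31G(d)//B3LYP-D3(BJ)/def2-SVP moves the barrier, counted from the reactant at its lowest located minimum, by 0.3 kcal/mol, which counts as about the same. The second member of the pair, with the dispersion term in its name, has a barrier of 21.8 kcal/mol in electronic energy above the reactant at its lowest located minimum at B3LYP-D3(BJ)/6-31G(d)//B3LYP-D3(BJ)/def2-SVP in the gas phase. Across the arrow it gives a 0.0 kcal/mol reaction energy in electronic energy between the separate, relaxed molecules of the two sides at B3LYP-D3(BJ)/6-31G(d)//B3LYP-D3(BJ)/def2-SVP in the gas phase. Set beside the starting level, in electronic energy in the gas phase, the change from B3LYP-D3(BJ)/def2-SVP to B3LYP-D3(BJ)/6-31G(d)//B3LYP-D3(BJ)/def2-SVP lowers the barrier, counted from the reactant at its lowest located minimum, by 2.8 kcal/mol.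

What remains is a different functional with a different basis set. This last single point yields a barrier of 26.8 kcal/mol in electronic energy above the reactant at its lowest located minimum at ωB97M-V/def2-TZVP//B3LYP-D3(BJ)/def2-SVP in the gas phase. For the two sides it comes to a -0.1 kcal/mol reaction energy in electronic energy between the separate, relaxed molecules of the two sides at ωB97M-V/def2-TZVP//B3LYP-D3(BJ)/def2-SVP in the gas phase. As for the shift, in electronic energy in the gas phase, the change from B3LYP-D3(BJ)/def2-SVP to ωB97M-V/def2-TZVP//B3LYP-D3(BJ)/def2-SVP raises the barrier, counted from the reactant at its lowest located minimum, by 2.2 kcal/mol.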